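The diene `F[C:4]([CH:9]=[CH2:5])=[CH2:8]`, with fluorine on C4, and the alkene `CN(C)C(=O)[CH:2]=[CH2:6]`, with the dimethylamide group on C2, are the starting structures of four rival paths. The diene ends, C5 and C8, must bond to the alkene carbons, C2 and C6, and two pairings exist. On the para paths, C5-C2 and C8-C6 form, as in `F[C:4]([CH:9]=[CH2:5])=[CH2:8].CN(C)C(=O)[CH:2]=[CH2:6]>>CN(C)C(=O)[C@H:2]1[CH2:5][CH:9]=[C:4](F)[CH2:8][CH2:6]1`, and the product `CN(C)C(=O)[C@H:2]1[CH2:5][CH:9]=[C:4](F)[CH2:8][CH2:6]1` carries the fluorine-bearing carbon and the amide-bearing carbon across the ring from each other. On the meta paths, C5-C6 and C8-C2 form, as in `F[C:4]([CH:9]=[CH2:5])=[CH2:8].CN(C)C(=O)[CH:2]=[CH2:6]>>CN(C)C(=O)[C@@H:2]1[CH2:8][C:4](F)=[CH:9][CH2:5][CH2:6]1`, and in the product `CN(C)C(=O)[C@H:2]1[CH2:6][CH2:5][CH:9]=[C:4](F)[CH2:8]1` one ring atom, C8, stands between those two carbons. Either way a six-membered ring closes, C9-C4 rises to a double bond, and C5-C9, C4-C8 and the alkene bond between C2 and C6 each drop to a single bond. Each pairing then goes by two names, endo and exo, and these give the four paths: endo para, exo para, endo meta and exo meta. How high is the barrier on each path, counted from the same separated molecules? Do the two new bonds come along equally at each transition state? Can one path be named from the barriers?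

Bond orders are Wiberg bond orders in the IAO basis and charges are IAO charges, at B3LYP-D3(BJ)/def2-SVP. At every transition state the reacting atoms form a ring of six atoms, with the diene s-cis. For the para pairing, the optimised structures show C5-C2 at 2.47 Å and C8-C6 at 2.09 Å at the transition state of the endo para path, and C5-C2 at 2.47 Å and C8-C6 at 2.07 Å at the transition state of the exo para path. For the meta pairing, they show C5-C6 at 2.08 Å and C8-C2 at 2.44 Å at the transition state of the endo meta path, and C5-C6 at 2.08 Å and C8-C2 at 2.45 Å at the transition state of the exo meta path.

The heights of these saddle points come next. Unless something else is named, an energy here is an electronic energy at ωB97M-V/def2-TZVP on geometries from B3LYP-D3(BJ)/def2-SVP in the gas phase, and a barrier is counted from the separated molecules. For the para pairing, the calculation gives a 17.9 kcal/mol barrier in electronic energy above the separated molecules at ωB97M-V/def2-TZVP//B3LYP-D3(BJ)/def2-SVP in the gas phase on the endo para path. Its partner path has a 16.7 kcal/mol barrier in electronic energy above the separated molecules at ωB97M-V/def2-TZVP//B3LYP-D3(BJ)/def2-SVP in the gas phase on the exo para path. The meta pairing shows a 17.8 kcal/mol barrier in electronic energy above the separated molecules at ωB97M-V/def2-TZVP//B3LYP-D3(BJ)/def2-SVP in the gas phase on the endo meta path. Its partner path comes to a 17.2 kcal/mol barrier in electronic energy above the separated molecules at ωB97M-V/def2-TZVP//B3LYP-D3(BJ)/def2-SVP in the gas phase on the exo meta path. The four barriers span a range of 1.2 kcal/mol between the lowest and the highest value of the barrier in electronic energy above the separated molecules at ωB97M-V/def2-TZVP//B3LYP-D3(BJ)/def2-SVP in the gas phase in the series.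

Can one path now be named? The barrier in electronic energy above the separated molecules at ωB97M-V/def2-TZVP//B3LYP-D3(BJ)/def2-SVP in the gas phase of the exo para path and that of the exo meta path lie 0.5 kcal/mol apart, which counts as about the same. The exo para path and the exo meta path lie too close to name a winner. Within the para pairing, from the endo para path to the exo para path the barrier in electronic energy above the separated molecules at ωB97M-V/def2-TZVP//B3LYP-D3(BJ)/def2-SVP in the gas phase goes down by 1.2 kcal/mol, from 17.9 kcal/mol to 16.7 kcal/mol. The two endo paths stand side by side as well: the barrier in electronic energy above the separated molecules at ωB97M-V/def2-TZVP//B3LYP-D3(BJ)/def2-SVP in the gas phase on the endo meta path, 17.8 kcal/mol, and that on the endo para path, 17.9 kcal/mol, are about the same.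

Which new bond has come further at the para saddle points? C8-C6 is further along than C5-C2 at the transition state of the endo para path, and at the transition state of the exo para path, C5-C2 is less advanced than C8-C6. How do the charges compare across the paths? In the diene, C8 is bonded to the fluorine-bearing C4. The para pair has a charge of -0.30 e on C8 at the transition state of the endo para path and a charge of -0.29 e on C8 at the transition state of the exo para path. The meta pair has a charge of -0.32 e on C8 at the transition state of the endo meta path and a charge of -0.32 e on C8 at the transition state of the exo meta path. Where do the saddle points lie along their paths? The transition state is early in all four paths.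

What energy separates the starting molecules from the two ring products? In rising order of the reaction energy in electronic energy between the separate, relaxed molecules of the two sides at ωB97M-V/def2-TZVP//B3LYP-D3(BJ)/def2-SVP in the gas phase: the endo meta path, -48.1 kcal/mol, and the exo meta path, -48.1 kcal/mol, and the endo para path, -47.9 kcal/mol, and the exo para path, -47.9 kcal/mol, about the same.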